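`C[C@H:6]1[CH:2]=[C:7](c2ccccc2F)[CH2:8][C:4]1=[O:9]`

A methyl group sits on C6, right next to the carbonyl carbon C4. C6 also carries one hydrogen. C8, on the other side of C4, is a plain methylene. A fluorophenyl group sits on C7. C7 is joined to C8 on one side and by a double bond to C2 on the other. C2 carries one hydrogen and links back to C6, and that closes the ring. The reactant is a ketone with five ring atoms. I write the step out: `C[C@H:6]1[CH:2]=[C:7](c2ccccc2F)[CH2:8][C:4]1=[O:9]>>C/[CH:6]=[CH:2]\[C:7](c1ccccc1F)=[CH2:8].[C-:4]#[O+:9]`.

The step drawn here, read from left to right, is a cheletropic loss of carbon monoxide from a cyclic ketone to a diene.

I read the right side. One product is an open chain with C6, C2, C7 and C8 in a row. The other product is carbon monoxide, made of C4 and O9. Now I list the changes. C6-C4 breaks. C8-C4 breaks. C6-C2 rises to a double bond. C7-C8 rises to a double bond. C2-C7 drops to a single bond. C4-O9 goes from the double bond on the left to the triple bond on the right. The methyl group stays on C6, and the fluorophenyl group stays on C7. Two bonds break and none forms. That much I can commit to from the drawing alone.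

Now I set down what a forecaster made of these structures. The forecaster reasoned that nothing beyond these changes would happen, so it expected a single transition state with no intermediate. The forecaster argued that the barrier should stay well below that of a simple bond homolysis, because the two bonds would weaken in concert while the new pi bonds and the carbon monoxide triple bond would grow. The forecaster reasoned that the methyl group would help a radical-like C6 and that the fluorophenyl group would conjugate with the growing diene. The forecaster concluded that the barrier should sit somewhat below that of the bare parent. The forecaster judged the two breaking bonds to be unequal. The forecaster reasoned that a partial radical at C6 would be allylic with a benzylic end, and it thought that one at C8 would gain much less from the aryl group. The forecaster concluded that C6-C4 should change ahead of C8-C4. The forecaster reasoned that carbon monoxide and the conjugated diene would roughly pay back the two sigma bonds, so that the transition state should lie in the central region.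

I move to the path, and I fix my terms. Unless something else is named, an energy here is an electronic energy at B3LYP-D3(BJ)/def2-SVP in the gas phase, and a barrier is counted from the minimum at the reactant end of the path. By bond order is meant the Wiberg bond order in the IAO basis.

Where do the two bonds at C4 stand near the start of the stretch? I keep my eye on their lengths and on the energy. 3% into the stretch of the path in which the bonds change, the electronic energy at B3LYP-D3(BJ)/def2-SVP in the gas phase stands at 20.2 kcal/mol above the minimum at the reactant end of the path; C6-C4 is 1.62 Å long (bond order 0.89), C8-C4 is 1.61 Å long (0.90).

Next I look for the top of the climb. Where does it lie? The transition state comes at 54% of the stretch of the path in which the bonds change. The blind forecast that the transition state would be central holds: judged by how far the bond changes have come, the transition state is central.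

How high is that top? The climb comes out as a 59.1 kcal/mol barrier in electronic energy above the minimum at the reactant end of the path at B3LYP-D3(BJ)/def2-SVP in the gas phase. Beside it stands a 61.1 kcal/mol barrier in electronic energy above the minimum at the reactant end of the path at ωB97M-V/def2-TZVP//B3LYP-D3(BJ)/def2-SVP in the gas phase. As for the height, the blind forecast of 44.0 kcal/mol for the barrier in electronic energy above the minimum at the reactant end of the path at B3LYP-D3(BJ)/def2-SVP in the gas phase came out 15.1 kcal/mol too low.

I turn to the two bonds at C4 again. How far along is each one, and do they move one after the other? C6-C4 is half changed at 48% of the stretch of the path in which the bonds change, and C8-C4 is half changed at 48% of that stretch. At the transition state, C8-C4 and C6-C4 are about equally far along. On the sequence of the two bonds, the blind forecast that C6-C4 would change before C8-C4 along the path does not hold: along the path C8-C4 and C6-C4 change together.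

And the shape of the whole path? The forecast that the path would run in one stage holds: the path runs in one stage.

Now I go past the top, to the far side of the stretch. I look at the same two bonds one more time, and at the energy there. 98% into the stretch of the path in which the bonds change, the electronic energy at B3LYP-D3(BJ)/def2-SVP in the gas phase stands at 42.2 kcal/mol above the minimum at the reactant end of the path; C6-C4 is 2.61 Å long (bond order 0.06), C8-C4 is 2.64 Å long (0.06). At 98% of that stretch the path is not yet at its end: the energy there lies 10.8 kcal/mol above the minimum at the product end of the path. The full step has a 31.4 kcal/mol reaction energy in electronic energy between the minima at the two ends of the path at B3LYP-D3(BJ)/def2-SVP in the gas phase. At this level, the step lies further uphill than the forecaster's guess that the products would roughly pay back the broken sigma bonds. On the same geometries the more reliable ωB97M-V/def2-TZVP gives this step a reaction energy of +26.4 kcal/mol.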